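Student: When a paper quotes a barrier for this ring opening, how far does the number differ with the level that was used?

Tutor: Let us begin with the molecule itself, `C[C@:5]1(c2c(F)c(F)c(F)c(F)c2F)[CH2:7][C:2](=O)[O:3]1`. It holds a four-membered ring made of O3, C2, C7 and C5. C2 is a carbonyl carbon bonded to the ring oxygen O3 and to the methylene carbon C7. C5 is bonded to O3 and to C7, and it also bears a methyl group and a pentafluorophenyl group. Now look at the two products, `C[C:5](c1c(F)c(F)c(F)c(F)c1F)=[CH2:7]` and `O=[C:2]=[O:3]`. C2 and O3 leave as carbon dioxide, while C5 and C7 stay with the methyl group and the fluorinated ring. For that to happen, C7-C2 breaks and C5-O3 breaks. In the same step C7-C5 rises to a double bond, and O3-C2 rises to a double bond as well. Nothing else in the drawing is touched.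

The saddle point of this step and the minima on both sides of it were optimised at B3LYP-D3(BJ)/def2-SVP in the gas phase. All other levels enter as single points on those geometries. Two questions are open. How high is the barrier at each level? And by how much does each one differ from the level of the geometries?

Before any energy, the convention: what follows is electronic energy at B3LYP-D3(BJ)/def2-SVP in the gas phase wherever nothing else is named, with each barrier counted from the reactant at its lowest located minimum.

As for the height of the climb out of the ring, on the geometries optimised at B3LYP-D3(BJ)/def2-SVP, the saddle point's and those of the minima on both sides, the barrier in electronic energy above the reactant at its lowest located minimum in the gas phase comes to 33.6 kcal/mol at B3LYP-D3(BJ)/def2-SVP, 34.5 kcal/mol at B3LYP/def2-SVP, 30.9 kcal/mol at B3LYP-D3(BJ)/def2-TZVP, 38.6 kcal/mol at PBE0-D3(BJ)/def2-SVP, 40.5 kcal/mol at ωB97M-V/def2-TZVP and 42.1 kcal/mol at ωB97X-D/def2-SVP.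

The energy of the whole step is a separate matter. For the level of the geometries the calculation yields a reaction energy in electronic energy between the separate, relaxed molecules of the two sides at B3LYP-D3(BJ)/def2-SVP in the gas phase that comes to -10.5 kcal/mol. Leaving out the dispersion term we have a reaction energy in electronic energy between the separate, relaxed molecules of the two sides at B3LYP/def2-SVP//B3LYP-D3(BJ)/def2-SVP in the gas phase that comes to -14.6 kcal/mol. With the triple-zeta basis set there is a reaction energy in electronic energy between the separate, relaxed molecules of the two sides at B3LYP-D3(BJ)/def2-TZVP//B3LYP-D3(BJ)/def2-SVP in the gas phase that comes to -16.5 kcal/mol. The next level in the row has a reaction energy in electronic energy between the separate, relaxed molecules of the two sides at PBE0-D3(BJ)/def2-SVP//B3LYP-D3(BJ)/def2-SVP in the gas phase that comes to -3.8 kcal/mol. The two remaining levels give a reaction energy in electronic energy between the separate, relaxed molecules of the two sides at ωB97M-V/def2-TZVP//B3LYP-D3(BJ)/def2-SVP in the gas phase that comes to -9.6 kcal/mol and a reaction energy in electronic energy between the separate, relaxed molecules of the two sides at ωB97X-D/def2-SVP//B3LYP-D3(BJ)/def2-SVP in the gas phase that comes to -6.6 kcal/mol.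

Now the differences in the barrier, in the same order of levels. Going from B3LYP-D3(BJ)/def2-SVP to B3LYP/def2-SVP//B3LYP-D3(BJ)/def2-SVP, in electronic energy in the gas phase, moves the barrier, counted from the reactant at its lowest located minimum, by 0.9 kcal/mol, which counts as about the same. Going from B3LYP-D3(BJ)/def2-SVP to B3LYP-D3(BJ)/def2-TZVP//B3LYP-D3(BJ)/def2-SVP, in electronic energy in the gas phase, lowers the barrier, counted from the reactant at its lowest located minimum, by 2.7 kcal/mol. Going from B3LYP-D3(BJ)/def2-SVP to PBE0-D3(BJ)/def2-SVP//B3LYP-D3(BJ)/def2-SVP, in electronic energy in the gas phase, raises the barrier, counted from the reactant at its lowest located minimum, by 5.0 kcal/mol. Going from B3LYP-D3(BJ)/def2-SVP to ωB97M-V/def2-TZVP//B3LYP-D3(BJ)/def2-SVP, in electronic energy in the gas phase, raises the barrier, counted from the reactant at its lowest located minimum, by 6.8 kcal/mol. Finally, going from B3LYP-D3(BJ)/def2-SVP to ωB97X-D/def2-SVP//B3LYP-D3(BJ)/def2-SVP, in electronic energy in the gas phase, raises the barrier, counted from the reactant at its lowest located minimum, by 8.5 kcal/mol.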